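The question is what "the barrier" of the step `s1ccc(c1[CH:11]=[O:6])-n1cccc1.[C:1]([OH:8])([C@H]1[N:3](CCC1)/[CH:2]=[CH:5]/C)=O>>c1n(ccc1)-c1ccsc1[C@@H:11]([OH:6])[C@@H:5](/[CH:2]=[N+:3]1\CCC[C@H]1[C:1]([O-:8])=O)C` means and how high it is.

C11-C5 forms between the aldehyde carbon C11 of the substrate and the carbon C5 of the propanal proline enamine, which bears the methyl group. O6-H8 forms on the aldehyde oxygen, and H8-O8 breaks in the carboxylic acid group of the proline unit. Two bonds therefore form and one breaks. The drawings show further changes: C2-C5 falls to a single bond, N3-C2 becomes a double bond, and O6-C11 turns into a single bond. In the product, N3 carries a positive formal charge, O8 carries a negative one, and C11 bears a hydroxyl group. The thiophene and pyrrole rings of the substrate and the five-membered ring of the proline unit appear on both sides. In kind, the step is an addition of a proline enamine to an aldehyde.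

How high is the saddle point of this step? Does its height stay the same when the kind of energy changes? From which zero is it to be counted?

One convention comes first: the measure is gas-phase electronic energy, from the separated molecules, where nothing else is named. The source of the structures and energies is OrbMol v2, a neural network potential.

The calculation gives this step a barrier of 4.7 kcal/mol in electronic energy above the isolated molecules. The barrier is that of one starting conformer.

Bare electronic energy is one kind of energy, and free energy is another. The treatment of low modes after Grimme gives each vibration an entropy between that of a harmonic oscillator and that of a free rotor, closer to the rotor the softer the vibration, while zero-point energy and enthalpy stay harmonic. With this treatment, the barrier counted from the isolated molecules rises by 15.6 kcal/mol when free energy (low modes after Grimme, 1 atm and 298 K) replaces electronic energy. In this kind of energy this step has a barrier of 20.3 kcal/mol in free energy above the isolated molecules.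

The zero of the count is the remaining question. Two partners can be taken apart from each other, or as the pair that they form in contact. The electronic barrier is 10.6 kcal/mol higher from the complex of both partners than from the separate molecules. The same saddle point has a barrier of 15.3 kcal/mol in electronic energy above the complex of the two partners. Its free-energy counterpart is a barrier of 16.4 kcal/mol in free energy above the two partners' complex.

Last comes the product with its two formal charges. The step has a 3.1 kcal/mol reaction energy in electronic energy between the two end minima (from the complex, not from the isolated molecules). The potential was built to copy ωB97M-V/def2-TZVPD. A correction fitted to DFT on steps of this kind lowered the energy of the saddle point by three tenths of a kcal/mol. Electronic energies hold no zero-point energy, while a hydrogen moves in this step.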